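What could the forecaster see, and what could it not? It saw the structures, the bonds that change, the level, the medium and the question; it saw no number of the calculation. The reaction as drawn is `F[C:4](=[CH2:1])/[CH:2]=[CH:7]/COC/[CH:9]=[CH:3]/F>>F[C:4]1=[CH:2][C@@H:7]2COC[C@H:9]2[C@H:3](F)[CH2:1]1`. As drawn, from left to right, this step is an intramolecular Diels-Alder reaction.

What can be read off the drawing? The open chain carries one fluorine on C4 and a second on C3. C1 is a methylene end. C1-C4 and C2-C7 are the two double bonds of the four-carbon unit, and C3-C9 is a third double bond at the other end of the chain. Between C7 and C9 runs a tether of two methylene groups and an ether oxygen. Two bonds form, C1-C3 and C7-C9. C4-C2 rises to a double bond, while C1-C4, C2-C7 and C3-C9 each drops to a single bond. The drawn product holds a six-membered carbon ring fused to a five-membered ring that contains the oxygen.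

The forecaster reasoned that neither partner was activated in the usual sense. It thought the lone fluorine on C3 would neither withdraw strongly nor donate much. It thought the fluorine on C4 would hardly touch the reacting ends from its internal position. So it expected a barrier like that of an unactivated intramolecular cycloaddition. The tether should help by holding the partners close. Closing the five-membered ring should cost something, and pulling the diene into its cis form should cost something as well. The forecaster reasoned that the short linker would constrain C7-C9 and make it the shorter forming bond. It expected the distal bond C1-C3 to be the longer one. The forecaster judged the overall degree of bond formation to be moderate, so it concluded that the transition state would sit centrally between reactant and product.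

Now the questions, one at a time. What kind of path joins the two ends? Along the path the bonds change in one stage, and the saddle point on it has a single imaginary frequency of 503i cm-1. Its ring fusion is trans.

How high is that saddle point, and how much of the answer hangs on the method? A height needs its terms fixed. Throughout, the level is ωB97M-V/def2-TZVP//B3LYP-D3(BJ)/def2-SVP in the gas phase, the energies are given in electronic energy and a barrier is counted from the reactant at its lowest located minimum, unless something else is named. Can the surrounding medium shift the height? At B3LYP-D3(BJ)/def2-SVP, in electronic energy, the SMD (solvation model based on density) continuum model of toluene in place of the gas phase moves the barrier, counted from the reactant at its lowest located minimum, by 0.6 kcal/mol: the two values count as about the same. For the second medium, at B3LYP-D3(BJ)/def2-SVP, in electronic energy, the SMD (solvation model based on density) continuum model of acetonitrile in place of the gas phase lowers the barrier, counted from the reactant at its lowest located minimum, by 1.4 kcal/mol. The method itself needs testing too. Level after level on the same structures (the saddle point and the minima on both sides, from B3LYP-D3(BJ)/def2-SVP), the barrier in electronic energy above the reactant at its lowest located minimum in the gas phase reads 28.3 kcal/mol at B3LYP-D3(BJ)/def2-SVP, 26.2 kcal/mol at PBE0-D3(BJ)/def2-SVP, 32.7 kcal/mol at ωB97X-D/6-311+G(d,p), 33.6 kcal/mol at ωB97X-D/def2-TZVP and 32.5 kcal/mol at ωB97M-V/def2-TZVP. The blind forecast of 27.0 kcal/mol for the barrier in electronic energy above the reactant at its lowest located minimum at ωB97M-V/def2-TZVP//B3LYP-D3(BJ)/def2-SVP in the gas phase turned out 5.5 kcal/mol too low.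

And the other end of the step? The step carries a reaction energy of -38.2 kcal/mol at ωB97M-V/def2-TZVP//B3LYP-D3(BJ)/def2-SVP in the gas phase, in electronic energy, between the reactant and the product, each at its lowest located minimum.

Next comes the geometry of the saddle point, bond by bond. The optimised structure has C1-C3 measuring 2.32 Å at the transition state, and the forecast of 2.32 Å for C1-C3 turned out exactly right, which counts as a hit. For the tethered bond the calculation has C7-C9 measuring 2.17 Å, and the forecast of 2.15 Å for C7-C9 turned out 0.02 Å too short, which counts as a hit. How do the two lengths stand to each other? C7-C9 at the transition state, 2.17 Å, is shorter than C1-C3, 2.32 Å. For scale, the path closes with C1-C3 measuring 1.53 Å at the product end of the path and C7-C9 measuring 1.53 Å.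

Can a length alone tell how far a bond has come? A second measure is needed. By bond order is meant the Wiberg bond order in the IAO basis, by charge the IAO charge, at B3LYP-D3(BJ)/def2-SVP. Do the two new bonds differ by that measure? The bond order of C1-C3 at the transition state, 0.33, and that of C7-C9, 0.35, are about the same. Around the ring being made, the structure shows a C4-C2 bond order of 1.32 at the transition state, a C1-C4 bond order of 1.49 and a C2-C7 bond order of 1.48. At the third double bond it shows a C3-C9 bond order of 1.48.

How far, then, have the forming bonds come? C1-C3 has made 34% of its change in bond order, and C7-C9 has made 36% of its change in bond order. On average the two forming bonds stand at 35% of their change in bond order. At the transition state, C7-C9 and C1-C3 are about equally far along, with a synchronicity of 0.97 at the transition state. What does the imaginary mode add? Of the stretching of the two forming bonds in the imaginary mode, C1-C3 makes up 60%. On where the saddle point sits along the path: the blind forecast that the transition state would be central does not hold: the transition state is early.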